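I start where the forecaster started. It could see the structures, the bonds that change, the level and the medium. It could see no energy, no length and no bond order. I put the step down as drawn: `COC(OC)C(=O)[N:9]=[S@:1](C)[CH2:7][C:5](Cl)=[CH2:6]>>COC(OC)C(=O)[N:9]([CH2:6][C:5](Cl)=[CH2:7])[S:1]C`. The step drawn here, read from left to right, is a [2,3] rearrangement of an allyl sulfilimine to an N-allyl sulfenamide.

I read the left side. S1 carries a methyl group, a double bond to N9 and the chain through C7. C5 in that chain bears the chlorine. C6 is the methylene end of its double bond. N9 carries an acyl group, and the acyl carbon bears a dimethoxymethyl group.

Now the right side. N9 holds C6 and still holds S1. C7 is no longer on S1. So C6-N9 forms and C7-S1 breaks. In the chain, C5-C7 rises to a double bond and C6-C5 drops to a single bond. Outside it, N9-S1 drops to a single bond. The chlorine stays on C5. The methyl group stays on S1.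

That much I can read. What comes now is expectation. The forecaster pictured N9 attacking C6 in one concerted event with the loss of C7-S1. It thought the acyl group would delocalize the nitrogen lone pair. That should make N9 a weaker nucleophile and push the barrier up somewhat. The forecaster argued that the chlorine would make C6 slightly more electrophilic. The forecaster judged that swapping a weak carbon-sulfur bond for a strong carbon-nitrogen bond would make the step clearly exergonic. An exergonic pericyclic step should have a roughly synchronous transition state. The forming C6-N9 bond should still be long there. The forecaster expected C7-S1 to be clearly stretched. Both bonds should be partly changed to comparable degrees, so the forecaster judged the position central. The forecaster concluded with one figure for the barrier and one length for each bond.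

I turn to the calculation and take the breaking bond. The reactant has a C7-S1 distance of 1.86 Å at the reactant end of the path. The saddle point has a C7-S1 distance of 2.23 Å at the transition state. The forecast of 2.40 Å for C7-S1 was 0.17 Å too long.

Now the forming bond. The optimised structure at the saddle point has a C6-N9 distance of 2.33 Å. The forecast of 2.15 Å for C6-N9 was 0.18 Å too short. The other end of the path has a C6-N9 distance of 1.46 Å at the product end of the path.

Distances are one measure. I want the electrons too. Bond orders are Wiberg bond orders in the IAO basis and charges are IAO charges, at B3LYP-D3(BJ)/def2-SVP.

I take the charges atom by atom, each from reactant to saddle point. S1 carries a charge of 0.88 e on S1 at the reactant end of the path, and then a charge of 0.68 e on S1 at the transition state. N9 carries a charge of -0.69 e on N9 at the reactant end of the path, and then a charge of -0.57 e on N9 at the transition state. The two chain ends come next. C6 has a charge of -0.28 e on C6 at the reactant end of the path, and then a charge of -0.22 e on C6 at the transition state. C7 has a charge of -0.35 e on C7 at the reactant end of the path, and then a charge of -0.30 e on C7 at the transition state.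

Now the bond orders at the saddle point. The two bonds that change partners show a bond order of 0.22 for C6-N9 and a bond order of 0.52 for C7-S1. Inside the chain I find a bond order of 1.30 for C5-C7 and a bond order of 1.60 for C6-C5.

How far along is each bond? C6-N9 has made 21% of its change in bond order. C7-S1 has made 41% of its change in bond order. At the transition state, C7-S1 is further along than C6-N9. These bonds have changed less evenly than the forecaster expected. For the pair, the two forming and breaking bonds have made 31% of their change in bond order on average at the transition state. The calculation also has a synchronicity of 0.68 at the transition state. Along the path the bonds change in one stage. On the position of the saddle point, the blind forecast that the transition state would be central does not hold: the saddle point is early.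

The energy remains. Unless something else is named, an energy here is a free energy (harmonic, 1 atm) at ωB97M-V/def2-TZVP on geometries from B3LYP-D3(BJ)/def2-SVP in the gas phase and a barrier is counted from the reactant at its lowest located minimum. For the whole step the calculation has a -25.2 kcal/mol reaction energy at ωB97M-V/def2-TZVP//B3LYP-D3(BJ)/def2-SVP in the gas phase, in free energy (harmonic, 1 atm), between the reactant and the product, each at its lowest located minimum. To reach the saddle point the molecule must pay a 16.9 kcal/mol barrier at ωB97M-V/def2-TZVP//B3LYP-D3(BJ)/def2-SVP in the gas phase, in free energy (harmonic, 1 atm), above the reactant at its lowest located minimum. The blind forecast of 21.0 kcal/mol for the barrier in free energy (harmonic, 1 atm) above the reactant at its lowest located minimum at ωB97M-V/def2-TZVP//B3LYP-D3(BJ)/def2-SVP in the gas phase was 4.1 kcal/mol too high.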